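Which bonds change in this step? `[Au+:5]<-1(<-[P:3](C(C)(C)C)(c2c(cccc2)-c2ccccc2)C(C)(C)C)<-[C:1](c2c([NH2:4])nc(Nc3ccc(cc3)Oc3ccc(C4CC4)cc3)cn2)#[C:2]1C>>[Au:5]([C:1]1=[C:2](C)[NH2+:4]c2c1ncc(n2)Nc1ccc(cc1)Oc1ccc(C2CC2)cc1)<-[P:3](c1c(-c2ccccc2)cccc1)(C(C)(C)C)C(C)(C)C`. In the drawing C2-N4 forms while Au5-C2 breaks. What happens here is the closure of a five-membered ring by a neighbouring heteroatom on a gold-bound alkyne. In the starting complex Au5 bears a biphenylyl di-tert-butylphosphine. The metal also holds the alkyne C1-C2 side-on; C1 carries the pyrazine ring, C2 carries a methyl group, and N4 is the amino nitrogen on the ring carbon next to the one bearing C1. In the final form Au5 sits on C1, and C1, C2, N4 and two pyrazine carbons make up the new ring. The origin of both energies and geometries is a neural network potential, OrbMol v2. The whole bears one positive charge in all, with no counterion.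

The forecaster had the structures, the type of step, the method and a remark on the start, but no number. The forecaster reasoned that the electron-rich phosphine activated the alkyne only moderately, yet left the gold free to slip toward C1 and become a neutral vinyl gold. It took C2, bearing the methyl group, as the more cationic alkyne carbon and the natural site of attack, with the electron-poor pyrazine on C1 favouring the slip. It judged N4 a weak nucleophile, its electrons drawn into the pyrazine, with only a little help from the distal arylamino group. It also judged the closure awkward, for the new ring held the alkyne inside it, which forced a strong bend there and made N4 pyramidalise and give up its share in the ring. With no base present, the proton stayed on N4, and the forecaster saw a concentrated, acidic ammonium on a nonaromatic ring, only partly paid for by the new vinyl gold bond and the relief of the alkyne's unsaturation. It therefore called the step uphill and inferred a fairly late saddle point, with the metal largely slipped onto C1.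

How far has the new bond come? C2-N4 is 2.23 Å at the top and 1.52 Å at the finish. On C2-N4 at the transition state the forecaster gave 1.90 Å, which is 0.33 Å too short. And what of the bond that breaks? Au5-C2 is 2.82 Å at the top, against 2.31 Å at the outset and 3.07 Å at the finish. For Au5-C2 in the transition structure the guess stood at 2.75 Å, 0.07 Å too short. Where does the metal go meanwhile? Au5-C1 goes from 2.27 Å at the outset to 2.09 Å at the top and to 2.06 Å at the finish. At the top the angle Au5-C1-C2 comes to 112°; it is 76° at the outset and 128° at the finish. What happens to the alkyne itself? C1-C2 goes from 1.23 Å at the outset to 1.26 Å at the top and to 1.34 Å at the finish. And the phosphine on the metal? The angle P3-Au5-C1 is 175° at the top and 177° at the finish.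

What does the step cost? OrbMol v2 approximates ωB97M-V/def2-TZVPD, and a small network taught at this level on like steps corrected its electronic energies. The electronic energies hold no zero-point energy. Values are gas-phase electronic energy, measured from the starting minimum, where nothing else is named. This step has a barrier of 21.6 kcal/mol in electronic energy. The barrier comes from one starting conformer. On the barrier in electronic energy the forecaster named 22.0 kcal/mol, which is 0.4 kcal/mol too high. Where does it end up? Counted from the start, the final form is 4.3 kcal/mol higher in electronic energy. The guess of 9.0 kcal/mol for end minus start in electronic energy was 4.7 kcal/mol too high. The profile also carries a return barrier of 17.3 kcal/mol in electronic energy. What about free energy? The calculation returns a free energy barrier of 22.4 kcal/mol at 298 K and one atmosphere (Grimme's treatment of low modes). In free energy at 298 K, the end minus the start is 8.1 kcal/mol. The correction enters the electronic energy only, and the thermal terms are the potential's own.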